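One reactant, `CC(Cl)=[C:4]=[O:1]`, has a chlorine and a methyl group on the carbon next to its central carbon C4, and O1 is the oxygen on C4. The other, `CC(C)[C:5](C)=[C:3]=O`, has a methyl and an isopropyl group on C5, which is double-bonded to its central carbon C3. The product is `C/C(Cl)=[C:4]1/[O:1][C:3](=O)[C@@:5]1(C)C(C)C`.

C5-C4 and C3-O1 are new bonds, and C5-C3 and C4-O1 each drop to a single bond. The ring of the product has four members. As drawn, from left to right, this step is a [2+2] cycloaddition of two ketenes to a 4-alkylidene beta-lactone (the diketene type).

How high should the barrier be? The forecaster pictured C5 as the nucleophilic end attacking C4. The forecaster expected the chlorine to make the chlorinated ketene the better acceptor. The methyl and isopropyl groups should favour this pairing, yet they should also cost energy at the forming bond and in the quaternary ring carbon that would result. The forecaster judged the pair moderately matched, and it reasoned that this cost would weigh on the barrier. Trading two pi bonds for two sigma bonds should release energy, but the forecaster expected a small ring with a quaternary carbon to give back part of that gain.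

What does the calculation say? Unless something else is named, an energy here is an electronic energy at ωB97M-V/def2-TZVP on geometries from B3LYP-D3(BJ)/def2-SVP in the gas phase, and a barrier is counted from the separated molecules. The saddle point stands at a barrier in electronic energy above the separated molecules at ωB97M-V/def2-TZVP//B3LYP-D3(BJ)/def2-SVP in the gas phase that comes to 16.4 kcal/mol. The blind forecast of 29.0 kcal/mol for the barrier in electronic energy above the separated molecules at ωB97M-V/def2-TZVP//B3LYP-D3(BJ)/def2-SVP in the gas phase lies 12.6 kcal/mol over the calculated value.

What happens to that barrier as the kind of energy changes? Zero-point energy is the first addition. With it, the calculation has a barrier in electronic energy with zero-point energy above the separated molecules at ωB97M-V/def2-TZVP//B3LYP-D3(BJ)/def2-SVP in the gas phase that comes to 17.5 kcal/mol.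

The enthalpy of activation is the heat content of the saddle point minus that of the separated reactants, with thermal motion included. Going from electronic energy to enthalpy at B3LYP-D3(BJ)/def2-SVP in the gas phase moves the barrier, counted from the separated molecules, by 0.5 kcal/mol, which counts as about the same. The value itself is a barrier in enthalpy above the separated molecules at ωB97M-V/def2-TZVP//B3LYP-D3(BJ)/def2-SVP in the gas phase that comes to 16.9 kcal/mol.

Going from electronic energy to free energy (harmonic, 1 atm) at B3LYP-D3(BJ)/def2-SVP in the gas phase raises the barrier, counted from the separated molecules, by 14.6 kcal/mol. The resulting figure is a barrier in free energy (harmonic, 1 atm) above the separated molecules at ωB97M-V/def2-TZVP//B3LYP-D3(BJ)/def2-SVP in the gas phase that comes to 31.0 kcal/mol.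

The treatment of the low modes is the next question. Here the calculation arrives at a barrier in free energy (low modes after Grimme, 1 atm) above the separated molecules at ωB97M-V/def2-TZVP//B3LYP-D3(BJ)/def2-SVP in the gas phase that comes to 31.7 kcal/mol.

The standard state remains, for both treatments of those modes. One figure is a barrier in free energy (harmonic, 1 M) above the separated molecules at ωB97M-V/def2-TZVP//B3LYP-D3(BJ)/def2-SVP in the gas phase that comes to 29.1 kcal/mol. The other is a barrier in free energy (low modes after Grimme, 1 M) above the separated molecules at ωB97M-V/def2-TZVP//B3LYP-D3(BJ)/def2-SVP in the gas phase that comes to 29.8 kcal/mol.

Where does the step lead? One answer is a reaction energy of -30.8 kcal/mol in electronic energy between the minima at the two ends of the path at B3LYP-D3(BJ)/def2-SVP in the gas phase. The same two ends yield a reaction energy of -35.1 kcal/mol in electronic energy between the minima at the two ends of the path at ωB97M-V/def2-TZVP//B3LYP-D3(BJ)/def2-SVP in the gas phase. The third figure is a reaction energy of -40.8 kcal/mol in electronic energy between the separate, relaxed molecules of the two sides at ωB97M-V/def2-TZVP//B3LYP-D3(BJ)/def2-SVP in the gas phase. The blind forecast of -17.0 kcal/mol for the reaction energy in electronic energy between the separate, relaxed molecules of the two sides at ωB97M-V/def2-TZVP//B3LYP-D3(BJ)/def2-SVP in the gas phase lies 23.8 kcal/mol over the calculated value.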